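In `C[Se@:6](=[O:2])[C:8](C)(C)[CH2:1]CC(F)(F)F`, the selenium atom Se6 carries a methyl group, a doubly bonded oxygen O2 and the carbon C8. C8 bears two methyl groups and is joined to the methylene carbon C1. C1 holds two hydrogens, one of them named H1, and a second methylene group that ends in a trifluoromethyl group. The reaction as drawn is `C[Se@:6](=[O:2])[C:8](C)(C)[CH2:1]CC(F)(F)F>>C[Se:6][OH:2].C[C:8](C)=[CH:1]CC(F)(F)F`. As drawn, from left to right, this step is a selenoxide syn elimination. The hydrogen H1 passes from C1 to O2: H1-C1 breaks and H1-O2 forms. C8-Se6 breaks as well, and the step gives two separate molecules. One of them is `C[Se:6][OH:2]`, in which Se6 now bears O2 through a single bond and O2 bears the former H1. The other is `C[C:8](C)=[CH:1]CC(F)(F)F`. C1-C8 rises to a double bond. C8 now bears two methyl groups and that double bond, and C1 bears one hydrogen and the methylene group with the trifluoromethyl end. Geometries from B3LYP-D3(BJ)/def2-SVP; on them electronic energies in the gas phase, barriers from the reactant at its lowest located minimum. Between B3LYP-D3(BJ)/def2-SVP and B3LYP-D3(BJ)/def2-TZVP this step's barrier moves by +2.1 kcal/mol: from 17.3 kcal/mol to 19.4 kcal/mol. In its class the 151 steps computed alike have a median move of +2.6 kcal/mol; between +1.6 kcal/mol and +3.2 kcal/mol fall eight of ten moves: this step lies inside that span. For a next step computed alike, put the B3LYP-D3(BJ)/def2-TZVP barrier at the B3LYP-D3(BJ)/def2-SVP barrier plus the class's median, allowance 1.0 kcal/mol: the sum lay that near in eight of ten or more of the steps counted. Before anything is added, this step's two barriers stand 2.1 kcal/mol apart; adding the median gives 19.9 kcal/mol and leaves 0.5 kcal/mol: within the allowance. None of the 151 steps counted is this step.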